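`[Cl:4][C:7][Cl:1].COC(=O)OC(C)(C)[C:2]#[CH:3]`

Both reactions start from the same carbene, `[Cl:4][C:7][Cl:1]`, whose carbon C7 carries two chlorines. Both offer it a terminal alkyne: C3 is the end carbon and carries the hydrogen, and the inner carbon C2 is joined to a carbon with two methyl groups. The first reaction is drawn as `[Cl:4][C:7][Cl:1].COC(=O)OC(C)(C)[C:2]#[CH:3]>>COC(=O)OC(C)(C)[C:2]1=[CH:3][C:7]1([Cl:4])[Cl:1]`, and the second as `[Cl:4][C:7][Cl:1].Cc1ccc(C(C)(C)[C:2]#[CH:3])cc1>>Cc1ccc(C(C)(C)[C:2]2=[CH:3][C:7]2([Cl:4])[Cl:1])cc1`. In each drawing C7-C2 and C7-C3 form in the same step, and C2-C3, a triple bond in the alkyne, appears as a double bond in the product. The product carries a three-membered ring.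

The one difference is the fourth substituent on the carbon with the two methyl groups. In the methoxycarbonyloxy member that substituent is attached through an oxygen, and in the 4-methylphenyl member through a ring carbon. It sits on none of the reacting atoms. It stands on the neighbour of C2, with C3 and C7 further off.

That leaves three open questions. What does this change do to the barrier? Do the forming bonds stand at other lengths at the transition state? Does the step end at another energy?

Take the barrier to begin with. The level is ωB97M-V/def2-TZVP//B3LYP-D3(BJ)/def2-SVP in the gas phase, the energies are given in electronic energy and a barrier is counted from the separated molecules, unless something else is named. For the pair of alkynes, going from the methoxycarbonyloxy member to the 4-methylphenyl member lowers the barrier in electronic energy above the separated molecules at ωB97M-V/def2-TZVP//B3LYP-D3(BJ)/def2-SVP in the gas phase by 1.3 kcal/mol, from 3.0 kcal/mol to 1.7 kcal/mol.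

Now to the transition states of the two members, one at a time. For any word on how far a bond has changed, bond orders are Wiberg bond orders in the IAO basis, at B3LYP-D3(BJ)/def2-SVP. In the calculation, the transition state is early in both members.

The changed group stands on the neighbour of C2. The bond to look at now is C7-C2, with C7-C3 beside it. In the methoxycarbonyloxy structure, C7-C2 at the transition state of the methoxycarbonyloxy member, 2.18 Å, is shorter than C7-C3, 2.61 Å. The 4-methylphenyl structure has its own pair of distances: C7-C3 at the transition state of the 4-methylphenyl member, 2.61 Å, is longer than C7-C2, 2.17 Å. Set side by side, the two members are about the same in the C7-C3 distance, the C7-C2 distance, the share of its change in bond order that C7-C3 has made and the share of its change in bond order that C7-C2 has made, all at the transition state.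

What remains is where the step ends, once the ring has closed. The reaction energy in electronic energy between the separate, relaxed molecules of the two sides at ωB97M-V/def2-TZVP//B3LYP-D3(BJ)/def2-SVP in the gas phase for the methoxycarbonyloxy member, -69.2 kcal/mol, and that for the 4-methylphenyl member, -68.7 kcal/mol, are about the same.

The same two transition states also carry energies from the geometry search itself. There, the barrier in electronic energy above the separated molecules at B3LYP-D3(BJ)/def2-SVP in the gas phase for the 4-methylphenyl member, -3.4 kcal/mol, is lower than that for the methoxycarbonyloxy member, -1.9 kcal/mol.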